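What the forecaster could see was the pair of drawn structures, the list of bonds that change, and the level and medium of the intended calculation. What it could not see was any energy, any distance or any bond order. The case is the addition `C1CC1[N+:9](=[CH2:1])[O-:4].NC(=O)[CH:7]=[CH2:2]>>NC(=O)[C@H:7]1[CH2:1][N:9](C2CC2)[O:4][CH2:2]1`, and partner A is `[CH2:1]=[N+:9]([O-:4])C1CC1`, which bears C1, O4 and N9, and partner B is `[CH2:2]=[CH:7]C(N)=O`, which bears C2 and C7. As drawn, C1 is a methylene carbon doubly bonded to N9, which carries a formal positive charge, a cyclopropyl group and the negatively charged O4. In the other molecule C2 is the unsubstituted end of the alkene and C7 bears the amide group. The C1-C7 bond forms and the O4-C2 bond forms, so a ring of five atoms closes, with the amide group on the ring carbon next to C1. The C1-N9 bond drops to a single bond, and the C7-C2 bond drops to a single bond as well.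

From these structures the forecaster reasoned toward a barrier. It thought that an addition of this kind should cost a moderate climb out of the complex of the two molecules. The forecaster mistook this sense of addition, which in fact joins the nucleophilic O4 to the electrophilic C2, for the electronically less welcome one, and it expected the barrier to be raised somewhat on that account. It also expected the endo arrangement to add some cost. On the geometry, the forecaster argued that the amide group on C7 should drive the carbon-carbon bond (a mistake, since the amide makes C2, not C7, the electrophilic end), so that this bond would be the shorter of the two at the saddle point. The oxygen-carbon bond was expected to be the longer one. As to the position of the saddle point along the path, the forecaster guessed that it would be central.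

The geometry comes before any energy. In the optimised saddle point the reacting atoms form a ring of five atoms, in the endo arrangement, with the amide carbonyl group s-cis to the reacting C7-C2 double bond, and the carbon-carbon contact appears as C1-C7 at 2.17 Å at the transition state. The forecast of 2.20 Å for C1-C7 is 0.03 Å longer than the calculated value and counts as a hit. At the other end of the ring, the calculation places O4-C2 at 1.97 Å. For this second distance, the forecast of 2.30 Å for O4-C2 is 0.33 Å longer than the calculated value. The guess that the carbon-carbon bond would be the shorter of the two did not hold. The finished ring has C1-C7 at 1.55 Å at the product end of the path and O4-C2 at 1.44 Å.

How far each bond has come is a matter of bond orders, and a convention is needed: bond orders are Wiberg bond orders in the IAO basis and charges are IAO charges, at B3LYP-D3(BJ)/def2-SVP. By that measure C1-C7 stands at 39% of its change in bond order at the transition state, and O4-C2 stands at 46% of its change in bond order. On average the two forming bonds stand at 42% of their change in bond order. Regarding the course of the whole path, along the path O4-C2 and C1-C7 change together. The bonds within the two partners that give up bond order stand beside these: the saddle point shows a bond order of 1.37 for C1-N9 at the transition state and a bond order of 1.42 for C7-C2. On the question of where the saddle point lies, the blind forecast that the transition state would be central holds: the transition state is central.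

There remains the energy, which also needs its convention: unless something else is named, an energy here is an electronic energy at ωB97M-V/def2-TZVP on geometries from B3LYP-D3(BJ)/def2-SVP in the gas phase, and a barrier is counted from the complex of the two partners. Between the ends of the path the computed result is a -23.4 kcal/mol reaction energy in electronic energy between the minima at the two ends of the path at ωB97M-V/def2-TZVP//B3LYP-D3(BJ)/def2-SVP in the gas phase. The climb to the saddle point comes out as a 14.2 kcal/mol barrier in electronic energy above the complex of the two partners at ωB97M-V/def2-TZVP//B3LYP-D3(BJ)/def2-SVP in the gas phase. Here the blind forecast of 15.0 kcal/mol for the barrier in electronic energy above the complex of the two partners at ωB97M-V/def2-TZVP//B3LYP-D3(BJ)/def2-SVP in the gas phase lies 0.8 kcal/mol over the calculated value and counts as a hit.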